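`C[CH:3](C)[S:9][S@@:1](c1ccc(Br)cc1)=[O:4]`

You asked: what happens in this sulfur-sulfur fragmentation when the 4-bromophenyl group on S1 is replaced by a trifluoromethyl group?

Begin with the groups as drawn in the 4-bromophenyl member, `C[CH:3](C)[S:9][S@@:1](c1ccc(Br)cc1)=[O:4]>>C[C:3](C)=[S:9].Brc1ccc([S:1][OH:4])cc1`. S1 carries three things: the oxygen O4, the 4-bromophenyl ring and S9. S9 sits on C3, and C3 bears two methyl groups and the hydrogen H3. The trifluoromethyl member, `C[CH:3](C)[S:9][S@@:1](=[O:4])C(F)(F)F`, has the same atoms around the reacting centre and a different group on S1.

Now read the arrow. H3 moves from C3 to O4, so H3-C3 breaks and H3-O4 forms. S9-S1 breaks as well. C3-S9 rises to a double bond and S1-O4 drops to a single bond. The reacting atoms H3, C3, S9, S1 and O4 form a ring of five atoms at the transition state. The group that was changed stands directly on S1, an atom that loses a bond.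

From the structures one would expect the trifluoromethyl group to pull electron density from S1, and that should weaken S9-S1. The forecaster reasoned that S1 would then be a good leaving centre. The 4-bromophenyl ring would withdraw only mildly, and it should leave S9-S1 less ready to break. On the other side, O4 should be less basic with trifluoromethyl on S1, and that would slow the transfer of H3. The forecaster judged that the effect on S9-S1 would outweigh this. The forecaster concluded that the trifluoromethyl member should have the lower barrier, and it guessed a size for the gap.

Energies are given in electronic energy at ωB97M-V/def2-TZVP//B3LYP-D3(BJ)/def2-SVP in the gas phase and a barrier is counted from the reactant at its lowest located minimum, unless something else is named. The blind forecast that the trifluoromethyl member would have the lower barrier holds: the barrier in electronic energy above the reactant at its lowest located minimum at ωB97M-V/def2-TZVP//B3LYP-D3(BJ)/def2-SVP in the gas phase for the trifluoromethyl member, 28.9 kcal/mol, is lower than that for the 4-bromophenyl member, 30.0 kcal/mol. In the calculation, the barrier in electronic energy above the reactant at its lowest located minimum at ωB97M-V/def2-TZVP//B3LYP-D3(BJ)/def2-SVP in the gas phase of the 4-bromophenyl member lies 1.1 kcal/mol above that of the trifluoromethyl member. On the size of that gap, the blind forecast of 2.5 kcal/mol for the gap by which the trifluoromethyl member would lie below the other, both barriers taken in electronic energy above the reactant at its lowest located minimum at ωB97M-V/def2-TZVP//B3LYP-D3(BJ)/def2-SVP in the gas phase, came out 1.4 kcal/mol too large, which counts as a hit.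

Next, open up the two transition states. The bond orders are of Wiberg's kind, in the IAO basis and the charges are IAO charges, at B3LYP-D3(BJ)/def2-SVP. Take S9-S1, the bond on the changed atom, then H3-C3 and H3-O4, and ask how far each has come. Across the pair, the two members are about the same in the share of its change in bond order that H3-O4 has made, the share of its change in bond order that H3-C3 has made, the share of its change in bond order that S9-S1 has made, the charge on H3, the charge on C3 and the charge on O4, all at the transition state. For each member on its own, at the transition state of the trifluoromethyl member, H3-O4, H3-C3 and S9-S1 are about equally far along, and H3-O4, H3-C3 and S9-S1 are about equally far along at the transition state of the 4-bromophenyl member. The transition state is central in both members.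

Now look at the atom that carries the changed group. At that sulfur, the charge on S1 at the transition state of the trifluoromethyl member, 0.64 e, is more negative than that at the transition state of the 4-bromophenyl member, 0.71 e.

Where does the step end? The reaction energy in electronic energy between the separate, relaxed molecules of the two sides at ωB97M-V/def2-TZVP//B3LYP-D3(BJ)/def2-SVP in the gas phase for the trifluoromethyl member, 11.3 kcal/mol, is lower than that for the 4-bromophenyl member, 16.6 kcal/mol.

For a last comparison, the barrier in electronic energy above the reactant at its lowest located minimum at B3LYP-D3(BJ)/def2-SVP in the gas phase for the trifluoromethyl member, 16.4 kcal/mol, and that for the 4-bromophenyl member, 17.2 kcal/mol, are about the same.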